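The bonds to be made and broken are named by the atom labels of `CC(=O)/[CH:5]=[CH:3]\[CH:6]=[CH:2]/[CH:4]=[CH2:7]>>CC(=O)[C@H:5]1[CH2:7][CH:4]=[CH:2][CH:6]=[CH:3]1`. The step drawn here, read from left to right, is a 6 pi electrocyclic ring closure. The reactant is an open chain of six carbons, running C5, C3, C6, C2, C4, C7, with three conjugated double bonds: C3-C5, C2-C6 and C7-C4 are double as drawn, and C6-C3 and C4-C2 are the single bonds between them. An acetyl group stands on C5, one end of the chain; its carbonyl carbon and oxygen carry no label and take no part in the bond changes. C7, the other end, is an unsubstituted methylene group. C5, C3, C6, C2 and C4 each bear one hydrogen. The drawing places the acetyl group and C6 cis across C3-C5, and C3 and C4 cis across C2-C6. One bond forms, C7-C5, and it joins the two ends of the chain; no bond breaks. Five further bonds change their order, all of them within the chain. Each of C3-C5, C2-C6 and C7-C4 drops to a single bond, and each of C6-C3 and C4-C2 rises to a double bond. The new ring is a six-membered carbocycle, a cyclohexadiene; in it C5 is a saturated carbon bearing the acetyl group and one hydrogen, a stereocentre drawn in one configuration, and C7 is a methylene group with two hydrogens. Electronic energies in the gas phase, barriers from the reactant at its lowest located minimum; both levels on geometries from B3LYP-D3(BJ)/def2-SVP. From M06-2X/def2-TZVP to ωB97M-V/def2-TZVP this step's barrier goes from 30.1 kcal/mol to 30.1 kcal/mol: by 0.0 kcal/mol. Of its class 171 steps are computed alike: for them that move has a median of -0.4 kcal/mol, and eight of ten lie between -1.0 kcal/mol and +0.2 kcal/mol: this step lies inside that span. Between M06-2X/def2-TZVP and ωB97M-V/def2-TZVP the class's median move is small, -0.4 kcal/mol: on a next step of this class computed alike it is the allowance that counts: 0.6 kcal/mol around the barrier at M06-2X/def2-TZVP with the median added, as in eight of ten or more of these steps. For this step the sum is 29.7 kcal/mol and the barrier at ωB97M-V/def2-TZVP 30.1 kcal/mol: 0.4 kcal/mol apart, within the allowance.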